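What has to be made and what has to be broken in `C/[CH:4]=[CH:6]/[N-:5][N+:3]#[C:1]c1ccc(C#N)cc1>>C[C@H:4]1[CH:6]=[N:5][N:3]=[C:1]1c1ccc(C#N)cc1`? One new bond is drawn, C1-C4, joining the carbon that carries the cyanophenyl ring to the carbon that carries the methyl group. Nothing is drawn as cut outright. The C6-C4 double bond drops to a single bond, and N5-C6 rises to a double bond. The triple bond C1-N3 stands as a double bond in the product. The formal charges on N3 and N5 are gone on the right-hand side, and C1, N3, N5, C6 and C4 make up a five-membered ring.

The step drawn here, read from left to right, is a 1,5-electrocyclisation of an N-vinyl nitrile imine.

A drawing carries no height, and a sceptic wants to know what the step costs and who says so. The saddle point and the minima on both sides were optimised at B3LYP-D3(BJ)/def2-SVP in gas phase, and every other level named here is a single point on those geometries. Unless the sentence names something else, read every energy as electronic energy at B3LYP-D3(BJ)/def2-SVP in the gas phase and every barrier as measured from the reactant at its lowest located minimum. Three things remain open. How high is the saddle point at the level of its own geometry? What do B3LYP/6-31G(d) and ωB97M-V/def2-TZVP give on the same structures? And by how much does each of those figures stand apart from the first?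

Start with the reference figure: the calculation finds an 18.2 kcal/mol barrier above the reactant at its lowest located minimum, in electronic energy at B3LYP-D3(BJ)/def2-SVP in the gas phase. Is one figure enough? The same structures return an 18.1 kcal/mol barrier above the reactant at its lowest located minimum, in electronic energy at B3LYP/6-31G(d)//B3LYP-D3(BJ)/def2-SVP in the gas phase. The third level brings a 12.6 kcal/mol barrier above the reactant at its lowest located minimum, in electronic energy at ωB97M-V/def2-TZVP//B3LYP-D3(BJ)/def2-SVP in the gas phase.

Does the product end of the path need the same check? A barrier alone leaves that end of the step unplaced, and it has to be asked about separately. For the reference level, the step comes out with a -35.9 kcal/mol reaction energy between the reactant and the product, each at its lowest located minimum, in electronic energy at B3LYP-D3(BJ)/def2-SVP in the gas phase. On the same minima, the second level yields a -36.6 kcal/mol reaction energy between the reactant and the product, each at its lowest located minimum, in electronic energy at B3LYP/6-31G(d)//B3LYP-D3(BJ)/def2-SVP in the gas phase. The third level puts forward a -50.4 kcal/mol reaction energy between the reactant and the product, each at its lowest located minimum, in electronic energy at ωB97M-V/def2-TZVP//B3LYP-D3(BJ)/def2-SVP in the gas phase.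

What remains to be known is the size of each shift in the barrier, with the levels taken in the same order as before. Going from B3LYP-D3(BJ)/def2-SVP to B3LYP/6-31G(d)//B3LYP-D3(BJ)/def2-SVP, in electronic energy in the gas phase, moves the barrier, counted from the reactant at its lowest located minimum, by 0.1 kcal/mol: the two values count as about the same. And the third level? Going from B3LYP-D3(BJ)/def2-SVP to ωB97M-V/def2-TZVP//B3LYP-D3(BJ)/def2-SVP, in electronic energy in the gas phase, lowers the barrier, counted from the reactant at its lowest located minimum, by 5.6 kcal/mol.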